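Here is the problem as it is set. You are given the reaction `[H]/[O+]=[N:9]/[N:2]([C:4](=C)C)[CH2-:5]>>C=[C:4](C)[N:9](O)[N:2]=[CH2:5]`. How high is the barrier above the reactant, and which of the two bonds N9-C4 and C4-N2 is further along at the transition state?

Bond orders (Wiberg, IAO basis) and IAO charges are ours, at B3LYP-D3(BJ)/def2-SVP on the geometries of the RGD1 data set. The saddle point and the energies are that set's own: electronic energies at B3LYP-D3/TZVP in the gas phase, each side as the set optimised it. The set assigned the saddle point to this reaction with a trained classifier, and it reports no path followed from it at a DFT level.

Now look at the drawn structures with me. In the reactant, C4 belongs to the isopropenyl group and is bonded to N2. N2 also bears the anionic methylene carbon C5 and the neighbouring nitrogen N9, which is drawn with a double bond to a protonated, cationic oxygen. In the product, C4 is bonded to N9, which now carries a hydroxyl group. What must change, then? N9-C4 forms, C4-N2 breaks, C5-N2 rises to a double bond, and the bond from N9 to oxygen drops to a single bond. The atoms N2, C4 and N9 make a ring of three atoms at the transition state.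

What would you expect from the structures alone? The forecaster reasoned that the separated charges of the reactant should want to cancel. It thought that the unsaturated migrating carbon could bridge both nitrogens easily, so it expected an easy climb. The forecaster argued that such a charge-cancelling step should have an early transition state, with the breaking bond stretched only somewhat and the forming bond expected to be the longer of the two.

How high is the climb? The calculation gives a 42.8 kcal/mol barrier above the reactant. On the barrier: the blind forecast of 18.0 kcal/mol for the barrier was 24.8 kcal/mol too low. For the step as a whole the calculation gives a -17.6 kcal/mol reaction energy. The way back has a reverse barrier of 60.4 kcal/mol above the product.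

And the three-membered ring? The calculation puts N9-C4 at 1.85 Å and C4-N2 at 1.72 Å at the transition state. On the forming bond: the forecast of 2.05 Å for N9-C4 was 0.20 Å too long. On the breaking bond: the forecast of 1.85 Å for C4-N2 was 0.13 Å too long, which counts as a hit. How far has each come? In bond order, N9-C4 stands at 43% of its change in bond order, and C4-N2 stands at 43% of its change in bond order.

In short: a barrier of 42.8 kcal/mol above the reactant at B3LYP-D3/TZVP; N9-C4 and C4-N2 equally far along at the transition state.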